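The ring of atoms in which the bonds change exists at the saddle point of this reaction: `FC(F)(F)[C:5]#[N+:9][O-:3].C/[N:8]=[CH:2]/CC(F)(F)F>>C[N:8]1[C:5](C(F)(F)F)=[N:9][O:3][C@H:2]1CC(F)(F)F`. At that saddle point the reacting atoms C5, N9, O3, C2 and N8 form a ring of five atoms.

As drawn, from left to right, this step is a 1,3-dipolar cycloaddition of a nitrile oxide to an imine.

What does the nitrile oxide bring to that ring? In `[O-:3][N+:9]#[C:5]C(F)(F)F` three of the reacting atoms stand in one chain: C5 is triple-bonded to N9, and N9 is single-bonded to O3. N9 bears the formal positive charge and O3 the formal negative charge. C5 has one further substituent, a trifluoromethyl group.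

What does the imine bring? In `C/[N:8]=[CH:2]/CC(F)(F)F` N8 and C2 are joined by a double bond. N8 bears a methyl group. C2 bears one hydrogen and a methylene group, and that methylene group in turn carries a second trifluoromethyl group. This molecule has no formal charges.

Which new bonds join the two molecules? Two bonds form. C5-N8 forms between the carbon of the nitrile oxide and the nitrogen of the imine. O3-C2 forms between the oxygen of the nitrile oxide and the carbon of the imine.

What becomes of the multiple bonds? C5-N9 drops to a double bond. N8-C2 drops to a single bond. No bond breaks in the reaction as drawn.

What is new in the product? `C[N:8]1[C:5](C(F)(F)F)=[N:9][O:3][C@H:2]1CC(F)(F)F` is one uncharged molecule with a new ring, and the formal charges on N9 and O3 are gone. C2 is now a stereocentre, bearing O3, N8, its hydrogen and the methylene group. N8 is now a ring nitrogen that keeps its methyl group.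

B3LYP-D3(BJ)/def2-SVP for energies, geometries and harmonic frequencies alike, ideal gases at 298.15 K and 1 atm each; in this class two molecules meet at the saddle point, and barriers count from the separated molecules. Added here are the changes in zero-point energy and thermal enthalpy and the entropy term, which is minus the temperature times the change in entropy. A correction of +14.1 kcal/mol leads from 3.1 kcal/mol in electronic energy to 17.2 kcal/mol in free energy. Two molecules become one unit at the saddle point, so free motion turns into vibration: the entropy term alone comes to +13.7 kcal/mol. Four in five of 57 counted reactions of the class show a correction from +11.7 kcal/mol to +14.5 kcal/mol, median +13.4 kcal/mol; here it lies inside that range. A margin of 1.7 kcal/mol around the electronic barrier plus 13.4 kcal/mol took in at least four in five of these reactions: keep it for a further reaction. 3.1 kcal/mol plus 13.4 kcal/mol makes 16.5 kcal/mol; computed: 17.2 kcal/mol; the gap, 0.7 kcal/mol, lies inside the margin.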